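At the reactant end of the path no bond has started to change, and the structure there is `C[C:1](=O)[O:4]/[CH:6]=[CH:2]\[C:5](c1cc(F)cc(F)c1)=[O:9]`; the other end of the path is `C[C:1](=O)[O:9]/[C:5](c1cc(F)cc(F)c1)=[CH:2]\[CH:6]=[O:4]`. As drawn, from left to right, this step is a 1,5-shift of an acyl group between the two oxygens of an enol ester of a 1,3-dicarbonyl compound.

The reactant carries an acetyl group on O4. C1, the carbon of that group, bears a methyl group and a second oxygen, which stays doubly bonded to C1 in both drawn structures. O4 is bonded to C6, a carbon with one hydrogen, and C6 is joined by a double bond to C2, which also bears one hydrogen. C2 is bonded to C5, the carbon of a ketone whose oxygen is O9. C5 also carries a phenyl ring with two fluorine atoms, each at a position meta to C5. As drawn, O4 and C5 stand cis across the C2-C6 double bond. O4 and O9 are the two ends of a chain of five atoms: O4, C6, C2, C5 and O9.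

Between the two ends of the path, O9-C1 forms and O4-C1 breaks, so the acetyl group passes from O4 to O9, with its methyl group and its second oxygen unchanged. Along the chain, C5-C2 rises to a double bond and C6-O4 rises to a double bond, while O9-C5 drops to a single bond and C2-C6 drops to a single bond. The chain keeps its atoms in the same sequence.

In the product, C6 is the carbon of an aldehyde, with O4 as its oxygen and its one hydrogen still in place. C5 bears O9 and the fluorinated phenyl ring, and it is doubly bonded to C2. As drawn, O9 and C6 stand cis across the C5-C2 double bond. The two ends of the path thus hold the same kinds of group, and they differ in placement: the acetylated oxygen stands on the carbon with a hydrogen in the reactant and on the carbon with the phenyl ring in the product. The drawn structures fix these six changes and the atoms they involve; where along the path the saddle point stands is a matter for the calculation.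

At B3LYP-D3(BJ)/def2-SVP in the gas phase: electronic energies, counted from the minimum at the reactant end of the path; a bond's progress is the share made of its change in Wiberg bond order between the path's two ends. The barrier comes to 12.3 kcal/mol, the reaction energy to +0.2 kcal/mol. The saddle point has O9-C1 at 1.77 Å (bond order 0.45) and O4-C1 at 1.78 Å (bond order 0.44). At the saddle point the two forming and breaking bonds have come 50% of their way on the mean; its class, 73 steps computed alike, has a median of 50%, with eight of ten from 49% to 51%: this step lies at that median. These steps split at their median reaction energy, +0.3 kcal/mol: the half with the lower reaction energies has its saddle points at a median of 50%, the other half at 51%: within a point of each other: in this class the two halves do not part; this step is of the half with the lower reaction energies. Three classes, computed alike and ordered by their median reaction energies, each with that median and, behind it, the median of how far the bonds have come at its saddle points: a retro-Diels-Alder loss of dinitrogen from the bicyclic adduct of an azine and an alkene, 196 steps: -35.2 kcal/mol, 39%; a transfer of two hydrogens from formic acid to a carbonyl group, drawn as one step, 66 steps: -17.7 kcal/mol, 42%; this step's class, 73 steps: +0.3 kcal/mol, 50%. On a next step of this step's class allow for one point to either side of the class's median: eight of ten or more of its steps lie within that.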